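What sits on the reacting atoms in `O=c1o[cH:9][cH:8][cH:3][cH:4]1.C/[CH:1]=[CH:7]\CO>>C[C@@H:1]1[C@H:9]2OC(=O)[C@H:4]([CH:3]=[CH:8]2)[C@@H:7]1CO`? In the six-membered ring on the left, C4 stands next to the carbonyl carbon and C9 carries the ring oxygen, with C3 and C8 between them. In the alkene, C1 bears a methyl group and C7 bears a hydroxymethyl group. As drawn, from left to right, this step is a Diels-Alder reaction of a 2-pyrone with an alkene.

What has to change to get from left to right? C4-C7 forms and C9-C1 forms, so two new bonds close a new six-membered ring of C1, C7, C4, C3, C8 and C9. C3-C8 rises to a double bond. C4-C3 drops to a single bond, C8-C9 drops to a single bond, and C7-C1 drops to a single bond. The carbonyl carbon and the ring oxygen remain as a bridge between C4 and C9.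

A careful reader next asks where any number for this step comes from. The saddle point and the minima on both sides were optimised at B3LYP-D3(BJ)/def2-SVP in gas phase; PBE0-D3(BJ)/def2-TZVP and ωB97X-D/def2-SVP are single points on those same structures. How far does the barrier shift from one level to another, and in which direction? What height does each level give? Read every energy as electronic energy at B3LYP-D3(BJ)/def2-SVP in the gas phase unless the sentence names something else, and every barrier as measured from the separated molecules.

The shifts have to be known before any height, with the level of the geometry as the reference. From B3LYP-D3(BJ)/def2-SVP to PBE0-D3(BJ)/def2-TZVP//B3LYP-D3(BJ)/def2-SVP the barrier, counted from the separated molecules, moves by 0.3 kcal/mol, which counts as about the same; both barriers are in electronic energy in the gas phase. And with the other single-point level? From B3LYP-D3(BJ)/def2-SVP to ωB97X-D/def2-SVP//B3LYP-D3(BJ)/def2-SVP the barrier, counted from the separated molecules, rises by 2.9 kcal/mol; both barriers are in electronic energy in the gas phase.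

A shift leaves the height open, and the height comes next, in the same order of levels. The calculation starts from a barrier above the separated molecules, in electronic energy at B3LYP-D3(BJ)/def2-SVP in the gas phase that comes to 15.0 kcal/mol. Next comes a barrier above the separated molecules, in electronic energy at PBE0-D3(BJ)/def2-TZVP//B3LYP-D3(BJ)/def2-SVP in the gas phase that comes to 14.7 kcal/mol. The remaining single point brings a barrier above the separated molecules, in electronic energy at ωB97X-D/def2-SVP//B3LYP-D3(BJ)/def2-SVP in the gas phase that comes to 17.9 kcal/mol.

One question is left, on the two ends of the path: what energy separates the relaxed molecules of the left side from those of the right, level by level? The step comes out with a -25.9 kcal/mol reaction energy between the separate, relaxed molecules of the two sides, in electronic energy at B3LYP-D3(BJ)/def2-SVP in the gas phase. The next single point assigns it a -31.4 kcal/mol reaction energy between the separate, relaxed molecules of the two sides, in electronic energy at PBE0-D3(BJ)/def2-TZVP//B3LYP-D3(BJ)/def2-SVP in the gas phase. The last one assigns it a -34.0 kcal/mol reaction energy between the separate, relaxed molecules of the two sides, in electronic energy at ωB97X-D/def2-SVP//B3LYP-D3(BJ)/def2-SVP in the gas phase.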